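The problem as set: `N[CH2:5][CH2:2][OH:3].CC(O)[C:9](N)=[O:1]>>[O:3]=[CH2:2].CC(O)[C:9](N)([OH:1])[CH2:5]N`. How high is the barrier, and how long are C9-C5, O1-H3, C2-C5 and O3-H3 at the transition state? The answer is wanted in the following convention. The saddle point and the energies are the RGD1 data set's: electronic energies at B3LYP-D3/TZVP in the gas phase, each side as the set optimised it, each molecule on its own. The set assigned the saddle point to this reaction with a trained classifier and reports no path followed from it at a DFT level. Bond orders (Wiberg, IAO basis) and IAO charges are ours, at B3LYP-D3(BJ)/def2-SVP on the set's geometries.

I read the structures. In the reactant `N[CH2:5][CH2:2][OH:3]`, C5 is bonded to C2, C2 to O3, and O3 carries H3. In the reactant `CC(O)[C:9](N)=[O:1]`, C9 is doubly bonded to O1. In the products the former H3 sits on O1 and C5 sits on C9. So C9-C5 forms and O1-H3 forms. C2-C5 breaks and O3-H3 breaks. C2-O3 rises to a double bond, C9-O1 drops to a single bond. I count the reacting atoms: C5, C2, O3, H3, O1, C9. That is a ring of six atoms at the transition state.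

Now, how hard is this? The forecaster reasoned that cleaving a carbon-carbon single bond should cost a lot, since the leaving carbon would have only an amino group to steady its carbanion-like character. It also reasoned that the amide carbon should be a reluctant electrophile, since the nitrogen lone pair would deactivate it. The forecaster thought the hydrogen transfer between the two oxygens would partly compensate. The new carbon-carbon contact was expected to be long. The hydrogen was expected to sit roughly between the two oxygens, somewhat closer to its donor.

I turn to the barrier. The calculation gives a 70.7 kcal/mol barrier above the separate reactants. The blind forecast of 48.0 kcal/mol for the barrier lies 22.7 kcal/mol under the calculated value. Next I want the balance of the two sides, which comes out as a reaction energy of 22.8 kcal/mol. For the way back there is a 47.9 kcal/mol reverse barrier above the separate products.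

Now the geometry. The optimised saddle point has 2.39 Å for C9-C5 and 1.02 Å for O1-H3 and 2.29 Å for C2-C5 and 1.51 Å for O3-H3 at the transition state. On the new carbon-carbon bond: the forecast of 2.25 Å for C9-C5 is 0.14 Å shorter than the calculated value and counts as a hit. As to the hydrogen, the forecast of 1.25 Å for O1-H3 is 0.23 Å longer than the calculated value.

How far has each bond come? In bond order, C9-C5 stands at 37% of its change in bond order, and O1-H3 stands at 76% of its change in bond order. For the two breaking bonds, C2-C5 stands at 66% of its change in bond order, and O3-H3 stands at 77% of its change in bond order. I commit: this is a late transition state.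

In short: a barrier of 70.7 kcal/mol above the separate reactants at B3LYP-D3/TZVP; C9-C5 at 2.39 Å and O1-H3 at 1.02 Å and C2-C5 at 2.29 Å and O3-H3 at 1.51 Å at the transition state. A second calculation, at the more reliable ωB97M-V/def2-TZVP//B3LYP-D3(BJ)/def2-SVP and with each molecule at its lowest located minimum, gives this step a forward barrier of 80.5 kcal/mol and a reaction energy of +18.4 kcal/mol.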